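Notes to self on the rearrangement `C[C:2](C)([CH2:9][CH:5]=[CH2:4])[CH:3]=[CH2:6]>>C[C:2](C)=[CH:3][CH2:6][CH2:4][CH:5]=[CH2:9]`. What the forecaster could see: the two structures, the list of bonds that change, the level and medium, and the questions asked. What it could not see: any energy, any distance, any bond order from the calculation.

Reading the structures myself. The reactant `[CH2:4]=[CH:5][CH2:9][C:2](C)(C)[CH:3]=[CH2:6]` has a quaternary carbon, C2, which carries two methyl groups, the vinyl group made of C3 and C6, and the methylene C9 of an allyl group that runs on through C5 to C4. The product is `[CH2:9]=[CH:5][CH2:4][CH2:6][CH:3]=[C:2](C)C`. C9-C2 breaks. C4-C6 forms between the two terminal methylene carbons. C5-C9 rises to a double bond and C2-C3 rises to a double bond, while C4-C5 drops to a single bond and C3-C6 drops to a single bond. The six reacting atoms make a ring of six at the transition state, and the shape given for it is chair.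

Now the forecast. The forecaster reasoned that breaking the bond at the quaternary carbon should be helped by the two methyl groups there. It reasoned further that the product should be stabilised because C2 ends up in a trisubstituted alkene in place of a terminal one. The forecaster concluded that both effects should pull the barrier below what it would assign to the unsubstituted parent diene. On geometry, the forecaster expected unequal partial bonds. It thought that C9-C2 would be stretched beyond the forming bond, since it joins a quaternary centre to a methylene. It thought that C4-C6 could close in more tightly, since it joins two unsubstituted terminal methylenes. The forecaster judged that one bond substantially broken and the other partly made, in a reactant geometry not strongly retained, should mean a central transition state.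

Then the calculation, geometry before energy. At the saddle point the calculation gives 2.13 Å for C4-C6 and 2.12 Å for C9-C2 at the transition state. For reference, the ends of the path show a C9-C2 distance of 1.56 Å at the reactant end of the path and a C4-C6 distance of 1.55 Å at the product end of the path. A word on terms: by bond order is meant the Wiberg bond order in the IAO basis, by charge the IAO charge, at B3LYP-D3(BJ)/def2-SVP. The calculation gives a bond order of 0.44 for C4-C6 at the transition state and a bond order of 0.44 for C9-C2. Around the rest of the ring it gives a bond order of 1.43 for C5-C9, a bond order of 1.37 for C2-C3 and a bond order of 1.46 for C4-C5, and for the remaining bond a bond order of 1.48 for C3-C6. As a measure of position, the two forming and breaking bonds have made 49% of their change in bond order on average. The calculation also gives a synchronicity of 0.90 at the transition state, and along the path the bonds change in one stage.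

Energies next, with the convention stated once: the level is ωB97M-V/def2-TZVP//B3LYP-D3(BJ)/def2-SVP in the gas phase and the energies are given in electronic energy, unless something else is named; a barrier is counted from the minimum at the reactant end of the path. The calculation gives a barrier of 37.3 kcal/mol in electronic energy above the minimum at the reactant end of the path at ωB97M-V/def2-TZVP//B3LYP-D3(BJ)/def2-SVP in the gas phase. For the balance of the step it gives a reaction energy of -2.4 kcal/mol in electronic energy between the minima at the two ends of the path at ωB97M-V/def2-TZVP//B3LYP-D3(BJ)/def2-SVP in the gas phase. Worth keeping for later is the spread over functionals: the same saddle point gives a barrier in electronic energy above the minimum at the reactant end of the path in the gas phase of 30.3 kcal/mol at B3LYP-D3(BJ)/def2-SVP, 30.3 kcal/mol at B3LYP-D3(BJ)/def2-TZVP, 31.6 kcal/mol at PBE0-D3(BJ)/def2-TZVP, 37.4 kcal/mol at ωB97M-V/def2-SVP and 37.3 kcal/mol at ωB97M-V/def2-TZVP.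

Verdicts, item by item. On the height of the climb: the blind forecast of 30.5 kcal/mol for the barrier in electronic energy above the minimum at the reactant end of the path at ωB97M-V/def2-TZVP//B3LYP-D3(BJ)/def2-SVP in the gas phase came out 6.8 kcal/mol too low. On the forming bond: the blind forecast of 1.95 Å for C4-C6 at the transition state came out 0.18 Å too short. On the breaking bond: the forecast of 2.25 Å for C9-C2 came out 0.13 Å too long, which counts as a hit. On where the saddle point sits along the path: the blind forecast that the transition state would be central holds: this is a central transition state.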